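What sits on the atoms that react, before anything is computed? The drawing has to answer that: `CS[C:7](=[S:3])[O:9][C:2]1(C2CC2)CC[CH2:1]1>>CS[C:7]([SH:3])=[O:9].C1CC1[C:2]1=[CH:1]CC1`. C2 is a ring carbon of a cyclobutane, and it carries a cyclopropyl group and O9. O9 is joined to C7, which bears a methylthio group and a double bond to S3. C1 is the ring neighbour of C2 and carries H1. One bond forms and two break: H1-S3 forms, while H1-C1 and C2-O9 break. C1-C2 rises to a double bond. O9-C7 rises to a double bond as well, and C7-S3 drops to a single bond. As drawn, from left to right, this step is a Chugaev elimination.

What could one expect from these structures alone? The forecaster reasoned that no charged intermediate would form. It argued that the barrier would depend on how well the six atoms line up and on the help that C2 gives the breaking bond. The forecaster judged that a tertiary carbon with a cyclopropyl group should stabilise developing positive character. It concluded that the barrier should lie somewhat below that of a generic secondary ester of this type. For the overall energy, the forecaster reasoned that exchanging a thiocarbonyl for a carbonyl should help, as should the new sulfur-hydrogen bond. It thought that losing a carbon-oxygen bond and a carbon-hydrogen bond should cost energy, as should turning the cyclobutane into a cyclobutene. The forecaster concluded that the cost should outweigh the gain.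

How high is the saddle point, and counted from what? Here the level is ωB97M-V/def2-TZVP//B3LYP-D3(BJ)/def2-SVP in the gas phase, energies are told in electronic energy and a barrier is measured from the reactant at its lowest located minimum, save where something else is named. The calculation arrives at a barrier of 33.9 kcal/mol at ωB97M-V/def2-TZVP//B3LYP-D3(BJ)/def2-SVP in the gas phase, in electronic energy, above the reactant at its lowest located minimum. The blind forecast of 32.0 kcal/mol for the barrier in electronic energy above the reactant at its lowest located minimum at ωB97M-V/def2-TZVP//B3LYP-D3(BJ)/def2-SVP in the gas phase was 1.9 kcal/mol too low, which counts as a hit.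

A sceptic next asks about the zero. The end of the path offers a starting point of its own. From there the saddle point stands at a barrier of 33.9 kcal/mol at ωB97M-V/def2-TZVP//B3LYP-D3(BJ)/def2-SVP in the gas phase, in electronic energy, above the minimum at the reactant end of the path.

Does the figure depend on the method? The geometries can stay untouched while the energies are taken again. With the saddle point and the minima on both sides kept as optimised at B3LYP-D3(BJ)/def2-SVP, the barrier in electronic energy above the reactant at its lowest located minimum in the gas phase comes to 27.0 kcal/mol at B3LYP-D3(BJ)/def2-SVP, 27.1 kcal/mol at B3LYP/6-31G(d), 34.0 kcal/mol at M06-2X/6-311+G(d,p), 35.4 kcal/mol at M06-2X/def2-TZVP and 33.9 kcal/mol at ωB97M-V/def2-TZVP. How far does each method stand from the one that supplied the geometries? One comparison comes first: from B3LYP-D3(BJ)/def2-SVP to B3LYP/6-31G(d)//B3LYP-D3(BJ)/def2-SVP the barrier, counted from the reactant at its lowest located minimum, moves by 0.1 kcal/mol: the two values count as about the same; both barriers are in electronic energy in the gas phase. A second one brings in another functional: from B3LYP-D3(BJ)/def2-SVP to M06-2X/6-311+G(d,p)//B3LYP-D3(BJ)/def2-SVP the barrier, counted from the reactant at its lowest located minimum, rises by 7.0 kcal/mol; both barriers are in electronic energy in the gas phase. A third completes the set: from B3LYP-D3(BJ)/def2-SVP to M06-2X/def2-TZVP//B3LYP-D3(BJ)/def2-SVP the barrier, counted from the reactant at its lowest located minimum, rises by 8.4 kcal/mol; both barriers are in electronic energy in the gas phase.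

Where does the step lead? The path closes on an 11.2 kcal/mol reaction energy at ωB97M-V/def2-TZVP//B3LYP-D3(BJ)/def2-SVP in the gas phase, in electronic energy, between the minima at the two ends of the path. Its two ends carry a 9.3 kcal/mol reaction energy at B3LYP-D3(BJ)/def2-SVP in the gas phase, in electronic energy, between the minima at the two ends of the path. The two sides show a 15.8 kcal/mol reaction energy at ωB97M-V/def2-TZVP//B3LYP-D3(BJ)/def2-SVP in the gas phase, in electronic energy, between the separate, relaxed molecules of the two sides. The blind forecast of 4.0 kcal/mol for the reaction energy in electronic energy between the separate, relaxed molecules of the two sides at ωB97M-V/def2-TZVP//B3LYP-D3(BJ)/def2-SVP in the gas phase was 11.8 kcal/mol too low.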